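Notes to self, on `C[N+:9](C)([O-:3])[CH2:4]/[CH:6]=[CH:1]/c1ccccc1Cl>>C[N:9](C)[O:3][C@H:1](c1ccccc1Cl)[CH:6]=[CH2:4]`: C1-O3 forms. C4-N9 breaks.

The step drawn here, read from left to right, is a [2,3]-Meisenheimer rearrangement of an allylic amine oxide.

The reactant `C[N+:9](C)([O-:3])[CH2:4]/[CH:6]=[CH:1]/c1ccccc1Cl` is neutral overall but has two formal charges: N9 carries the plus and two methyl groups, and O3, bonded to N9 alone, carries the minus. N9 also holds the methylene carbon C4, which is joined to C6. C6 and C1 share a trans double bond. C1 carries one hydrogen and a benzene ring with a chlorine on the ring carbon next to the point of attachment. Reading along the chain O3, N9, C4, C6, C1, the new bond joins the two ends. C1-C6 drops to a single bond and C6-C4 rises to a double bond. The product `[CH2:4]=[CH:6][C@H:1]([O:3][N:9](C)C)c1ccccc1Cl` has no formal charges. Its O3 is bonded to both N9 and C1, and C4 is now a methylene end on a vinyl group. C1 holds four different groups in the product and is drawn as a single stereocentre.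

The structures are the gas-phase ones throughout, and a solvent model is laid on them in single-point calculations; the barriers told here are electronic energies, all at B3LYP-D3(BJ)/def2-SVP; as its zero a barrier has the reactant at its lowest located minimum.

This step's barrier is 14.2 kcal/mol in a conductor-like polarizable continuum model of acetonitrile and 13.0 kcal/mol in the SMD (solvation model based on density) continuum model of acetonitrile: the change of model shifts the barrier by -1.2 kcal/mol.

Taking the 43 counted steps of the class together, a median shift of -1.0 kcal/mol is found, and a span of -1.5 kcal/mol to -0.8 kcal/mol for eight of ten; this step is one of the counted; it lies within that span.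

Turning to a further step of this class, the barrier in the conductor-like model of acetonitrile less 1.0 kcal/mol serves as the estimate of the one in the SMD model of acetonitrile, the margin being 0.5 kcal/mol, the span's greatest distance from the median; the margin takes up the spread of the shift: how near a continuum model comes to a real solvent is another matter.

For the step at hand, 14.2 kcal/mol less 1.0 kcal/mol gives 13.2 kcal/mol, while the SMD model of acetonitrile gives 13.0 kcal/mol, a distance of 0.2 kcal/mol, inside the margin; without the 1.0 kcal/mol of the rule the gap is 1.2 kcal/mol. On the same geometries the more reliable ωB97M-V/def2-TZVP puts this step's gas-phase barrier 11.9 kcal/mol higher than B3LYP-D3(BJ)/def2-SVP does.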